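`[CH3:3][OH:5].Fc1ccc([C:1](C2CC2)=[O:7])cc1>>[CH2:3]=[O:5].Fc1ccc([C@H:1](C2CC2)[OH:7])cc1`

`[CH3:3][OH:5].C1COC([C:1](C2CC2)=[O:7])O1>>[CH2:3]=[O:5].C1COC([C@H:1](C2CC2)[OH:7])O1`

One class holds both reactions shown: taken from left to right as drawn, either one is an uncatalysed transfer of two hydrogens from an alcohol to a carbonyl group.

Both the 4-fluorophenyl member and the 1,3-dioxolan-2-yl member have methanol on the left-hand side and formaldehyde on the right-hand side. Methanol is joined on the left by a cyclopropyl ketone, with C1 as its carbonyl carbon and O7 as its carbonyl oxygen. Formaldehyde is joined on the right by a secondary alcohol built on C1. In methanol, C3 carries H3 and O5 carries H5. In both members, the right-hand side has two bonds that the left-hand side lacks, H3-C1 and H5-O7, and two bonds are gone, H3-C3 and O5-H5. C3-O5 rises to a double bond, and C1-O7 drops to a single bond. The one group that is changed stands on C1. In the 4-fluorophenyl member, it is a benzene ring with fluorine at the para position to the point of attachment. In the 1,3-dioxolan-2-yl member, it is a five-membered ring holding two oxygens, attached through the carbon between them. On each side of both reactions, this group is bonded directly to C1, an atom whose bonds change.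

Both reaction energies are defined alike: the difference between the separate, relaxed molecules of the two sides, with the left-hand side subtracted; what is compared throughout is the reaction energy at B3LYP-D3(BJ)/def2-SVP in the gas phase; lower means further towards the negative; at 1.0 kcal/mol or less apart, two reaction energies are too close to call; structures are not part of the comparison: reactants and products are those of B3LYP-D3(BJ)/def2-SVP, and so are the harmonic frequencies; a molecule's zero-point-corrected energy takes in, beside the electronic energy, the energy that its harmonic vibrations keep at absolute zero. In electronic energy, 14.1 kcal/mol is computed as the reaction energy of the 4-fluorophenyl member, 5.1 kcal/mol as that of the 1,3-dioxolan-2-yl member: the 1,3-dioxolan-2-yl member is lower in reaction energy by 9.0 kcal/mol. In the zero-point-corrected energy the 4-fluorophenyl member shows a reaction energy of 13.0 kcal/mol, the 1,3-dioxolan-2-yl member one of 4.6 kcal/mol; the difference comes to 8.4 kcal/mol, and the lower value belongs to the 1,3-dioxolan-2-yl member. The difference, the 1,3-dioxolan-2-yl member's reaction energy less the 4-fluorophenyl member's, is what a formal exchange would cost or give: the 1,3-dioxolan-2-yl member's reaction forwards together with the 4-fluorophenyl member's backwards. The step from electronic energy to the zero-point-corrected energy changes the reaction energy of the 4-fluorophenyl member by -1.1 kcal/mol and that of the 1,3-dioxolan-2-yl member by -0.5 kcal/mol; with its sign, the difference is -9.0 kcal/mol before and -8.4 kcal/mol after the change, 0.6 kcal/mol apart. In this class, where 242 pairs of 215 reactions are counted, signs aside, the median is 0.3 kcal/mol for a reaction energy's shift and 0.2 kcal/mol for a difference's change, and 0.4 kcal/mol bounds the change in eight pairs out of ten; 153 pairs can be ranked in electronic energy, and in the zero-point-corrected energy the ranking is unchanged in 145, reversed in none and lost, as too close, in 8; that count includes this pair. For a pair of the class that was not counted, the difference in electronic energy is kept as the estimate in the zero-point-corrected energy, with 0.4 kcal/mol either way covering eight cases out of ten; the lower member stays the lower in 145 of 153 pairs that can be ranked; single reaction energies are shifted more, but less than twice as much: 0.3 kcal/mol against 0.2 kcal/mol in the median; whether the harmonic treatment is right in itself, these counts do not say. This pair: a change of 0.6 kcal/mol in the difference, outside the 0.4 kcal/mol that covers eight pairs in ten; and the 1,3-dioxolan-2-yl member keeps the lower reaction energy from electronic energy to the zero-point-corrected energy.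

How often such an estimate holds was counted on some computed cases of the class; for further cases it may hold less often.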